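Note to self: read the drawing properly first. In `C[C:8](=O)[C@@:4]1(C)[CH:9]=[CH:7][C:2](C)=[CH:3]1` the ring carbon C4 carries two groups, a methyl group and an acetyl group, and C8 is the carbonyl carbon of that acetyl group. C4 has no hydrogen. Its ring neighbours are C9 and C3, and each of those carries one hydrogen. C9 is double-bonded to C7, C3 is double-bonded to C2, and C2 carries the other methyl group. C7 and C2 are joined by a single bond.

The whole change as drawn is `C[C:8](=O)[C@@:4]1(C)[CH:9]=[CH:7][C:2](C)=[CH:3]1>>C[C:8](=O)[C@@H:9]1[C:4](C)=[CH:3][C:2](C)=[CH:7]1`. Reading left to right, C8-C9 forms and C8-C4 breaks, so the acetyl group ends up on C9, which keeps its hydrogen. C4 keeps its methyl group. In the drawing C4-C3 rises to a double bond, C7-C2 rises to a double bond, C9-C7 drops to a single bond and C2-C3 drops to a single bond. The step drawn here, read from left to right, is a [1,5]-sigmatropic shift of an acyl group around a cyclopentadiene ring.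

What should one expect from these structures? The forecaster reasoned that an acyl group should be a good migrating group. It argued that the carbonyl carbon could engage the ring fragment while the old bond loosens. The forecaster expected this to keep the barrier below that of a plain alkyl group. It reasoned that the step should release energy as a more substituted diene forms. It expected an early transition state, with the old bond only partly stretched. The forecaster pictured the migrating carbon bridging both ring atoms at the saddle point. It expected neither bond change to precede the other, and it expected a single concerted stage with no intermediate.

Now the calculation. Barriers are counted from the minimum at the reactant end of the path; unless something else is named they are given in electronic energy, in the gas phase, at B3LYP-D3(BJ)/def2-SVP. The bond orders are of Wiberg's kind, in the IAO basis. The atom to watch is C8, with its bonds to C4 and C9. 47% into the stretch of the path in which the bonds change, the electronic energy at B3LYP-D3(BJ)/def2-SVP in the gas phase stands at 23.2 kcal/mol above the minimum at the reactant end of the path; C8-C9 is 1.96 Å long (bond order 0.39), C8-C4 is 1.97 Å long (0.39). Where does the transition state lie? The transition state comes at 47% of the stretch of the path in which the bonds change. The blind forecast that the transition state would be early does not hold: judged by how far the bond changes have come, the transition state is central.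

How high is the barrier? The calculation gives a 23.2 kcal/mol barrier in electronic energy above the minimum at the reactant end of the path at B3LYP-D3(BJ)/def2-SVP in the gas phase. Beside it stands a 26.9 kcal/mol barrier in electronic energy above the minimum at the reactant end of the path at ωB97M-V/def2-TZVP//B3LYP-D3(BJ)/def2-SVP in the gas phase. The blind forecast of 21.0 kcal/mol for the barrier in electronic energy above the minimum at the reactant end of the path at B3LYP-D3(BJ)/def2-SVP in the gas phase came out 2.2 kcal/mol too low.

How do C8-C4 and C8-C9 compare along the path? C8-C4 is half changed at 43% of the stretch of the path in which the bonds change, and C8-C9 is half changed at 51% of that stretch. As to the sequence, the blind forecast that the two bonds would change together along the path has the numbers leaning against it: they put the breaking of C8-C4 ahead, though not by enough on every measure for a firm call. For the profile as a whole, the forecast that the path would run in one stage holds: the path has a single stage.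

Past the saddle point, back to C8-C9 and C8-C4. 98% into the stretch of the path in which the bonds change, the electronic energy at B3LYP-D3(BJ)/def2-SVP in the gas phase stands at 3.3 kcal/mol above the minimum at the reactant end of the path; C8-C9 is 1.57 Å long (bond order 0.88), C8-C4 is 2.35 Å long (0.05). At 98% of that stretch the path is not yet at its end: the energy there lies 6.3 kcal/mol above the minimum at the product end of the path. The step comes out with a -3.0 kcal/mol reaction energy in electronic energy between the minima at the two ends of the path at B3LYP-D3(BJ)/def2-SVP in the gas phase.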